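`CC(=O)O/[CH:8]=[CH:3]/[CH:5]=[CH:7]/C.c1coc([CH:2]=[O:4])n1`

Start with what sits on the reacting atoms. C8 is one end of the diene and carries the acetoxy group; C7 is the other end and carries a methyl group. C2 is the aldehyde carbon, double-bonded to O4 and joined directly to the oxazole ring. As drawn: `CC(=O)O/[CH:8]=[CH:3]/[CH:5]=[CH:7]/C.c1coc([CH:2]=[O:4])n1>>CC(=O)O[C@@H:8]1[CH:3]=[CH:5][C@H:7](C)[C@@H:2](c2ncco2)[O:4]1`. Two bonds form, C7-C2 and C8-O4, and they close a six-membered ring in the product. C5-C3 rises to a double bond, and C8-C3, C5-C7 and C2-O4 drop to single bonds.

As drawn, from left to right, this step is a hetero-Diels-Alder reaction of a diene with a heterodienophile.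

The forecaster reasoned that the acetoxy group would act as a donor and raise the diene's occupied orbital. It reasoned that the oxazole ring would lower the empty orbital of the aldehyde, so that the two partners should be well matched. With no acid catalyst present, the carbonyl group should remain a poorer partner than an activated alkene, and the forecaster thought that a barrier would persist. The methyl group on C7 was thought to add a small cost. For the overall energy, the forecaster argued that trading two pi bonds for two sigma bonds should pay off strongly. It expected the lost conjugation in both partners to cost something, and it expected stabilisation at the acetal carbon C8 to offset most of that cost.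

Unless something else is named, barriers are counted from the separated molecules and given in electronic energy, in the gas phase, at ωB97M-V/def2-TZVP//B3LYP-D3(BJ)/def2-SVP. The path computed for this step runs through the exo saddle point.

The calculation finds a barrier of 18.3 kcal/mol in electronic energy above the separated molecules at ωB97M-V/def2-TZVP//B3LYP-D3(BJ)/def2-SVP in the gas phase. The blind forecast of 22.0 kcal/mol for the barrier in electronic energy above the separated molecules at ωB97M-V/def2-TZVP//B3LYP-D3(BJ)/def2-SVP in the gas phase lies 3.7 kcal/mol over the calculated value.

Now the other kinds of energy for this same saddle point. With zero-point energy included, the saddle point stands at a barrier of 20.2 kcal/mol in electronic energy with zero-point energy above the separated molecules at ωB97M-V/def2-TZVP//B3LYP-D3(BJ)/def2-SVP in the gas phase. Next in line is a barrier of 19.2 kcal/mol in enthalpy above the separated molecules at ωB97M-V/def2-TZVP//B3LYP-D3(BJ)/def2-SVP in the gas phase. Free energy follows, starting from a barrier of 34.3 kcal/mol in free energy (harmonic, 1 atm) above the separated molecules at ωB97M-V/def2-TZVP//B3LYP-D3(BJ)/def2-SVP in the gas phase. Seen as a shift, going from electronic energy to free energy (harmonic, 1 atm) at B3LYP-D3(BJ)/def2-SVP in the gas phase raises the barrier, counted from the separated molecules, by 16.0 kcal/mol.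

The treatment of low modes after Grimme gives each vibration an entropy between that of a harmonic oscillator and that of a free rotor, closer to the rotor the softer the vibration, while zero-point energy and enthalpy stay harmonic. Applying it brings a barrier of 35.0 kcal/mol in free energy (low modes after Grimme, 1 atm) above the separated molecules at ωB97M-V/def2-TZVP//B3LYP-D3(BJ)/def2-SVP in the gas phase. The standard state comes last, with a barrier of 32.4 kcal/mol in free energy (harmonic, 1 M) above the separated molecules at ωB97M-V/def2-TZVP//B3LYP-D3(BJ)/def2-SVP in the gas phase and a barrier of 33.1 kcal/mol in free energy (low modes after Grimme, 1 M) above the separated molecules at ωB97M-V/def2-TZVP//B3LYP-D3(BJ)/def2-SVP in the gas phase.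

Where the step leads: the path ends with a reaction energy that comes to -28.6 kcal/mol in electronic energy between the minima at the two ends of the path at ωB97M-V/def2-TZVP//B3LYP-D3(BJ)/def2-SVP in the gas phase. Its companion figure is a reaction energy that comes to -21.1 kcal/mol in electronic energy between the minima at the two ends of the path at B3LYP-D3(BJ)/def2-SVP in the gas phase. The whole step comes with a reaction energy that comes to -32.7 kcal/mol in electronic energy between the separate, relaxed molecules of the two sides at ωB97M-V/def2-TZVP//B3LYP-D3(BJ)/def2-SVP in the gas phase. The blind forecast of -20.0 kcal/mol for the reaction energy in electronic energy between the separate, relaxed molecules of the two sides at ωB97M-V/def2-TZVP//B3LYP-D3(BJ)/def2-SVP in the gas phase lies 12.7 kcal/mol over the calculated value.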